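Let us draw the step on the board and stay with it a while: `Fc1cccc([N:2]=[N+:3]=[N-:1])c1.C[C:9]#[CH:5]>>C[c:9]1[n:2](-c2cccc(F)c2)[n:3][n:1][cH:5]1`. The forecaster reasoned that the fluorophenyl ring on N2 and the methyl group on C9 would finish on neighbouring ring atoms. The step drawn here, read from left to right, is a 1,3-dipolar cycloaddition of an azide to an alkyne. Partner A is `[N-:1]=[N+:3]=[N:2]c1cccc(F)c1`, which bears N1, N2 and N3, and partner B is `[CH:5]#[C:9]C`, which bears C5 and C9. The drawing gives us the connections at once. The chain of three nitrogens carries the fluorophenyl ring on N2, and the alkyne has the methyl group on C9 and a hydrogen on C5. N2-C9 forms, N1-C5 forms, and a ring of five atoms closes with N3 in it.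

Let us walk through the reasoning from there. The forecaster reasoned that the fluorophenyl ring would pull the frontier orbitals of partner A down a little and make N1 the more electrophilic end. It expected the occupied orbital of partner B to have its larger lobe on C5. The forecaster concluded that the main orbital interaction should pair N1 with C5. On that picture N1-C5 should be the shorter of the two forming bonds at the transition state. The forecaster expected N2-C9 to stay the longer one, for electronic reasons and because the two groups would get in each other's way as that bond closed. It guessed a separate length for each bond.

For the barrier, the forecaster thought of the work of bending: partner A would have to bend substantially and partner B would have to leave its straight line. The forecaster judged that the frontier orbitals would repay little of that, and that the placing of the two groups would add a small penalty. It expected a slow step and guessed a barrier to match, counted from the complex of the two partners. The forecaster pictured a central transition state, with both forming bonds still beyond bonding distance and considerable distortion already paid.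

We turn to the calculation now, and we take the structure of the saddle point. The path runs in one stage. The saddle point has a single imaginary frequency of 414i cm-1. Let us look at what moves in that mode. Of the stretching of the two forming bonds in the imaginary mode, N2-C9 makes up 30%, and of the stretching of the two forming bonds in the imaginary mode, N1-C5 makes up 70%.

On the side that carries the two groups, the optimised structure has an N2-C9 distance of 2.30 Å at the transition state. The forecast of 2.30 Å for N2-C9 was exactly right, which counts as a hit. On the side of the two terminal atoms, the saddle point shows an N1-C5 distance of 2.07 Å. The forecast of 2.15 Å for N1-C5 was 0.08 Å too long, which counts as a hit. For comparison we write up the finished ring, which carries an N2-C9 distance of 1.37 Å at the product end of the path and an N1-C5 distance of 1.36 Å.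

Next we want the electrons on the board. The charges are IAO charges and the bond orders are of Wiberg's kind, in the IAO basis, at B3LYP-D3(BJ)/def2-SVP. Between the reacting ends we read a bond order of 0.23 for N2-C9 at the transition state and a bond order of 0.35 for N1-C5. What about the azide chain and the alkyne carbons? The chain has a bond order of 1.41 for N2-N3 and a bond order of 2.10 for N3-N1, and the alkyne carbons have a bond order of 2.52 for C9-C5. How far have the forming bonds come? N2-C9 has covered 19% of the way to its product bond order, and N1-C5 has covered 26% of the way to its product bond order. The two forming bonds have made 22% of their change in bond order on average. The blind forecast that the transition state would be central does not hold: the transition state is early.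

Which way does charge travel by this point? Partner B has given up 0.07 e of charge at the transition state, and partner A has taken up 0.07 e of charge at the transition state. What do the frontier orbitals of the two partners look like? The gap from the HOMO of partner B to the LUMO of partner A at B3LYP-D3(BJ)/def2-SVP, 6.0 eV, is smaller than the gap from the HOMO of partner A to the LUMO of partner B at B3LYP-D3(BJ)/def2-SVP, 7.9 eV.

Now the energies. Unless the sentence names something else, read every energy as enthalpy at ωB97M-V/def2-TZVP on geometries from B3LYP-D3(BJ)/def2-SVP in the gas phase and every barrier as measured from the complex of the two partners. The closing of the ring comes with a -62.7 kcal/mol reaction energy between the minima at the two ends of the path, in enthalpy at ωB97M-V/def2-TZVP//B3LYP-D3(BJ)/def2-SVP in the gas phase. What does the saddle point cost each partner? The electronic distortion energy of partner A at B3LYP-D3(BJ)/def2-SVP in the gas phase, 19.8 kcal/mol, is larger than that of partner B, 8.2 kcal/mol. Against that cost stands an electronic interaction energy of -13.8 kcal/mol between the two distorted partners at the transition state at B3LYP-D3(BJ)/def2-SVP in the gas phase. For the climb itself, one set of structures, the saddle point and the minima on both sides as optimised at B3LYP-D3(BJ)/def2-SVP, gives a barrier in enthalpy above the complex of the two partners in the gas phase of 19.1 kcal/mol at B3LYP-D3(BJ)/def2-SVP, 25.4 kcal/mol at M06-2X/6-311+G(d,p), 23.0 kcal/mol at M06-2X/6-31G(d), 18.9 kcal/mol at PBE0-D3(BJ)/def2-SVP and 24.1 kcal/mol at ωB97M-V/def2-TZVP. The blind forecast of 26.0 kcal/mol for the barrier in enthalpy above the complex of the two partners at ωB97M-V/def2-TZVP//B3LYP-D3(BJ)/def2-SVP in the gas phase was 1.9 kcal/mol too high, which counts as a hit.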